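Notes to self: the sulfonyl diene plus aldehyde pair, one group swapped.

Start with what is drawn. The propyl member is `CS(=O)(=O)[C:9]([CH:3]=[CH2:1])=[CH2:4].CCC[CH:5]=[O:8]>>CCC[C@@H:5]1[CH2:4][C:9](S(C)(=O)=O)=[CH:3][CH2:1][O:8]1`, and the 2-chlorophenyl member is `CS(=O)(=O)[C:9]([CH:3]=[CH2:1])=[CH2:4].Clc1ccccc1[CH:5]=[O:8]>>CS(=O)(=O)[C:9]1=[CH:3][CH2:1][O:8][C@@H:5](c2ccccc2Cl)[CH2:4]1`. The diene `[CH2:1]=[CH:3][C:9](=[CH2:4])S(C)(=O)=O` is the same in both: C9 carries the methylsulfonyl group and is joined to C3 and C4, with C1 and C4 as the two diene ends. The carbonyl partner is `CCC[CH:5]=[O:8]` in one member and `[O:8]=[CH:5]c1ccccc1Cl` in the other. C4-C5 and C1-O8 form, closing a ring of six atoms. C5-O8, C1-C3 and C4-C9 drop to single bonds, and C9-C3 rises to a double bond. The swapped group sits directly on C5, an atom that gains a bond.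

The forecaster pictured positive character building on C5 at the transition state. A propyl group should soften that charge only slightly. A ring on C5 should spread it much better through its pi system. Conjugation should also steady the aryl aldehyde before reaction starts, which would work the other way. The inductive pull of the ortho chlorine should help by making C5 more electrophilic. The forecaster concluded that the ring's help at the transition state would outweigh the ground-state effect, and that the 2-chlorophenyl member would have the lower barrier. The forecaster guessed a size for that gap as well.

The level is ωB97M-V/def2-TZVP//B3LYP-D3(BJ)/def2-SVP in the gas phase, the energies are given in electronic energy and a barrier is counted from the separated molecules, unless something else is named. The blind forecast that the 2-chlorophenyl member would have the lower barrier holds: the barrier in electronic energy above the separated molecules at ωB97M-V/def2-TZVP//B3LYP-D3(BJ)/def2-SVP in the gas phase for the propyl member, 26.6 kcal/mol, is higher than that for the 2-chlorophenyl member, 23.9 kcal/mol. On the size of the gap, the blind forecast of 1.5 kcal/mol for the gap by which the 2-chlorophenyl member would lie below the other, both barriers taken in electronic energy above the separated molecules at ωB97M-V/def2-TZVP//B3LYP-D3(BJ)/def2-SVP in the gas phase, came out 1.2 kcal/mol too small, which counts as a hit. Member against member, the barrier in electronic energy above the separated molecules at ωB97M-V/def2-TZVP//B3LYP-D3(BJ)/def2-SVP in the gas phase of the propyl member lies 2.7 kcal/mol above that of the 2-chlorophenyl member.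

Now the transition states, both exo, with the reacting atoms in a ring of six atoms. Bond orders are Wiberg bond orders in the IAO basis, at B3LYP-D3(BJ)/def2-SVP. C4-C5 comes up for inspection now, being the new bond at the carbon with the swapped group. The propyl member shows C4-C5 at 2.12 Å and C1-O8 at 1.99 Å at the transition state of the propyl member, and the 2-chlorophenyl member shows C4-C5 at 2.14 Å and C1-O8 at 1.94 Å at the transition state of the 2-chlorophenyl member. The two members are about the same in the C4-C5 distance, the mean share of their change in bond order that the two forming bonds have made and the synchronicity, all at the transition state.

Next, the bond at the oxygen end of the carbonyl. C1-O8 at the transition state of the 2-chlorophenyl member, 1.94 Å, is shorter than that bond at the transition state of the propyl member, 1.99 Å.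

Within the aryl case, the two new bonds go side by side: C1-O8 and C4-C5 are about equally far along at the transition state of the 2-chlorophenyl member. Along the path, the transition state is central in both members.

Where the step ends: the reaction energy in electronic energy between the separate, relaxed molecules of the two sides at ωB97M-V/def2-TZVP//B3LYP-D3(BJ)/def2-SVP in the gas phase for the 2-chlorophenyl member, -30.3 kcal/mol, and that for the propyl member, -30.6 kcal/mol, are about the same.

One more pair of barriers to keep beside the first: the barrier in electronic energy above the separated molecules at B3LYP-D3(BJ)/def2-SVP in the gas phase for the propyl member, 21.6 kcal/mol, is higher than that for the 2-chlorophenyl member, 18.0 kcal/mol.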